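In `O=[N+]([O-])[C@H:8]1[CH2:3][C:6](c2ccccc2)=[N:4]1>>O=[N+]([O-])/[CH:8]=[N:4]\[C:6](c1ccccc1)=[CH2:3]`, the one bond to be broken is C3-C8, and none is to be made. The step drawn here, read from left to right, is a four-electron ring opening of a 1-azetine. The reactant is a four-membered ring of three carbon atoms and one nitrogen atom. Within it, C8 is bonded to C3 and N4, and C6 is likewise bonded to C3 and N4. C6-N4 is the one double bond of the ring; C3-C8, C3-C6 and N4-C8 are single bonds. C8 has four different neighbours: the nitrogen of the nitro group, one hydrogen, C3 and N4. It is drawn as a stereocentre of defined configuration. C3 is a methylene carbon with two hydrogens, placed between C8 and C6. C6 bears the phenyl group, and N4 bears no substituent. The nitro and phenyl groups lie outside the ring, and none of their own bonds stands among the changes. C3-C8 breaks, and it is the one bond lost outright. No two atoms that are apart in the reactant become bonded, so no bond forms. C3-C6 rises to a double bond. N4-C8 rises to a double bond. C6-N4 drops to a single bond. The product is an open chain with two new double bonds, joined through the single bond C6-N4. C3 is now a terminal methylene end, C6 keeps the phenyl group, and C8 bears the nitro group and one hydrogen, with its stereocentre gone. N4-C8 is drawn with the nitro group and C6 cis across it. Counted from the reactant at its lowest located minimum: electronic energies, gas phase, geometries from B3LYP-D3(BJ)/def2-SVP throughout. The barrier of this step: 35.1 kcal/mol at B3LYP-D3(BJ)/def2-SVP; 34.5 kcal/mol at B3LYP-D3(BJ)/def2-TZVP; the move, -0.6 kcal/mol. That move has a median of -1.3 kcal/mol in its class (328 steps computed alike) and runs from -1.7 kcal/mol to -0.7 kcal/mol in eight of ten: this step lies over the upper end of that span. In eight of ten or more of these steps the class's median, added to the barrier at B3LYP-D3(BJ)/def2-SVP, gave the barrier at B3LYP-D3(BJ)/def2-TZVP to within 0.6 kcal/mol: on a next step of the class computed alike allow for that much. For this step the sum did not come within the allowance: 33.8 kcal/mol, 0.7 kcal/mol from its barrier at B3LYP-D3(BJ)/def2-TZVP.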